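Seeing `CCC[C:6]#[N+:3][S-:8].C[CH:5]=[CH2:2]>>CCC[C:6]1=[N:3][S:8][C@@H:5](C)[CH2:2]1`, the forecaster thought of a five-membered ring closing across the alkene. The step drawn here, read from left to right, is a 1,3-dipolar cycloaddition of a nitrile sulfide to an alkene. Partner A is `CCC[C:6]#[N+:3][S-:8]`, which bears N3, C6 and S8, and partner B is `[CH2:2]=[CH:5]C`, which bears C2 and C5.

Read the drawing the way you would read any scheme on a group meeting slide. In partner A a propyl chain hangs on C6, C6 is triple-bonded to N3, and N3 carries S8 at the other end, with a plus charge drawn on N3 and a minus charge on S8. In partner B, C5 bears the methyl group and C2 is the bare methylene end of the double bond. Two bonds form: C6-C2 and S8-C5. The carbon with the propyl chain ends up tied to the methylene end, and the sulfur ends up on the carbon with the methyl group. The product is a ring of C6, N3, S8, C5 and C2, with C6 and N3 drawn double-bonded, and C2-C5 drops to a single bond.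

The forecaster judged a nitrile sulfide to be a reactive partner. It reasoned that the ring closure would give off a great deal of energy. The forecaster concluded that the saddle point would come early, with the ring still open. The forecaster inferred a figure for the barrier above the complex of the two partners from the same reasoning. For the carbon end, the forecaster pictured C6-C2 as a bond between two small atoms, with a well directed orbital on C6 and an exposed terminal carbon to reach for. It reasoned that this bond should be the more advanced one at the saddle point. The forecaster expected S8-C5 to stay longer there, since sulfur would bring a larger covalent radius and a lagging bond. The forecaster assumed that the long, diffuse reach of sulfur would suit the carbon with the methyl group.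

What a working chemist wants from a calculation like this is a view of the top of the hill and a price for getting there. The view comes first, and it starts with the atoms that have to meet.

The optimised saddle point has C6-C2 at 2.21 Å at the transition state, and the forecast of 2.20 Å for C6-C2 was 0.01 Å too short, which counts as a hit. At the sulfur end the calculation has S8-C5 at 2.83 Å. The forecast of 2.50 Å for S8-C5 was 0.33 Å too short. For scale, the product has C6-C2 at 1.52 Å at the product end of the path and S8-C5 at 1.87 Å. Between those ends, along the path the bonds change in one stage.

Distances are one gauge. The second gauge is the bond order: charges are IAO charges and bond orders are Wiberg bond orders in the IAO basis, at B3LYP-D3(BJ)/def2-SVP. The saddle point carries a C6-C2 bond order of 0.29 at the transition state and an S8-C5 bond order of 0.23. The bonds of the two starting molecules stand at a C6-N3 bond order of 2.19 and a C2-C5 bond order of 1.66. Set against the whole path, C6-C2 stands at 29% of its change in bond order, and S8-C5 stands at 25% of its change in bond order. The two forming bonds have made 27% of their change in bond order on average, and the calculation has a synchronicity of 0.91 at the transition state. The blind forecast that the transition state would be early holds: the saddle point is early.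

Electrons are the next thing to track. Sulfur is the atom to read across the path, with a charge of -0.15 e on S8 at the reactant end of the path and a charge of -0.04 e on S8 at the transition state. Between the two molecules, the calculation has a net charge of -0.01 e on partner A at the transition state and a net charge of 0.01 e on partner B at the transition state. A look at the frontier orbitals of the separate molecules goes with this. The gap from the HOMO of partner B to the LUMO of partner A at B3LYP-D3(BJ)/def2-SVP, 6.8 eV, is larger than the gap from the HOMO of partner A to the LUMO of partner B at B3LYP-D3(BJ)/def2-SVP, 6.1 eV.

Now for the price of the step. What follows is electronic energy at ωB97X-D/def2-TZVP on geometries from B3LYP-D3(BJ)/def2-SVP in the gas phase wherever nothing else is named, with each barrier counted from the complex of the two partners. Each molecule has to be bent out of its resting shape before the ring can close. The electronic distortion energy of partner A at B3LYP-D3(BJ)/def2-SVP in the gas phase, 13.9 kcal/mol, is larger than that of partner B, 4.8 kcal/mol. Once bent, the two meet with an electronic interaction energy of -14.0 kcal/mol between the two distorted partners at the transition state at B3LYP-D3(BJ)/def2-SVP in the gas phase. The 13.9 kcal/mol of electronic energy to distort partner A, the 4.8 kcal/mol of electronic energy to distort partner B and the electronic interaction energy of -14.0 kcal/mol between them add up to the barrier of 4.7 kcal/mol in electronic energy above the separated molecules at B3LYP-D3(BJ)/def2-SVP in the gas phase. The whole step comes with a reaction energy in electronic energy between the minima at the two ends of the path at ωB97X-D/def2-TZVP//B3LYP-D3(BJ)/def2-SVP in the gas phase that comes to -41.9 kcal/mol. That leaves the number a chemist would write in the margin of the scheme. The calculation arrives at a barrier in electronic energy above the complex of the two partners at ωB97X-D/def2-TZVP//B3LYP-D3(BJ)/def2-SVP in the gas phase that comes to 16.7 kcal/mol. The blind forecast of 11.0 kcal/mol for the barrier in electronic energy above the complex of the two partners at ωB97X-D/def2-TZVP//B3LYP-D3(BJ)/def2-SVP in the gas phase was 5.7 kcal/mol too low.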